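Which bonds have to be made and which broken in `FC=[C:5]=[O:6].O=[C:9]=[CH:8]C(F)(F)F>>O=[C:9]1[O:6]/[C:5](=C/F)[C@@H:8]1C(F)(F)F`?

The step drawn here, read from left to right, is a [2+2] cycloaddition of two ketenes to a 4-alkylidene beta-lactone (the diketene type).

Two bonds form: C8-C5 and C9-O6. Each joins an atom of one ketene to an atom of the other. C8-C9 drops to a single bond, and C5-O6 drops to a single bond. No pair of atoms bonded on the left stands unbonded on the right.

What does each molecule on the left bring? `FC=[C:5]=[O:6]` is the ketene that brings its central carbon C5 and the oxygen O6. `O=[C:9]=[CH:8]C(F)(F)F` is the ketene that brings its central carbon C9 and its terminal carbon C8.

What stands on the right? `O=[C:9]1[O:6]/[C:5](=C/F)[C@@H:8]1C(F)(F)F` is a single molecule with a four-membered ring of three carbons and one oxygen. In that ring, C8 and O6 each bridge C5 and C9.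

What sits at the reacting atoms? C5 carries a double bond to a carbon bearing fluorine and hydrogen. C8 carries the trifluoromethyl group and one hydrogen, and the product is drawn with a defined configuration at this carbon. The double bond at C5 is drawn there with a defined geometry. C9 carries its own oxygen through a double bond.

The two reaction energies told here are taken between the separate, relaxed molecules of the two sides, as the product side's energy less the reactant side's; energies, geometries and harmonic frequencies alike come from B3LYP-D3(BJ)/def2-SVP, gas phase; the class is one in which two molecules become one.

For this step the calculation gives a reaction energy of -38.3 kcal/mol in electronic energy and of -33.9 kcal/mol with zero-point energy: its correction is +4.4 kcal/mol.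

Joining two molecules into one turns part of their free motion into vibrations; each vibration holds zero-point energy even at absolute zero, and the product side carries more of that energy.

Across all classes, over 22,029 computed steps in which two molecules become one (none larger than 28 non-hydrogen atoms), the corrections have their median at +4.5 kcal/mol; +3.4 kcal/mol to +5.6 kcal/mol holds four in five; for a similar step of a class not counted here: add 4.5 kcal/mol to its electronic reaction energy; margin 1.1 kcal/mol. That count is mostly of cycloadditions, though, and a whole class of any kind can lie outside its margin.

In this one class 134 steps are counted: median correction +4.1 kcal/mol, four fifths of them between +3.8 kcal/mol and +4.7 kcal/mol; the step told here stands inside that range.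

On a further step of the class the estimate of the reaction energy with zero-point energy is its electronic reaction energy plus 4.1 kcal/mol, give or take 0.6 kcal/mol, as far as that range reaches from the median; the two margins come from how far the corrections scatter; the error of the level itself is in neither.

Here the rule by the count of molecules yields -33.8 kcal/mol and the calculation -33.9 kcal/mol: a gap of 0.1 kcal/mol, inside that rule's margin of 1.1 kcal/mol.

By the class's rule the estimate is -38.3 kcal/mol plus 4.1 kcal/mol, or -34.2 kcal/mol: a gap of 0.3 kcal/mol to the computed -33.9 kcal/mol, inside that rule's margin of 0.6 kcal/mol; here the coarser rule comes nearer.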